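The drawing `C/[N:9]=[N+:4](\C)[N-:8]C(=O)C(F)(F)F.Br[C:3]#[CH:7]>>C[N:9]1[N:4](C)[N:8](C(=O)C(F)(F)F)[CH:7]=[C:3]1Br` carries a methyl group on each of N9 and N4 and a trifluoroacetyl group on N8, with a bromine on C3 and a hydrogen on C7. The step drawn here, read from left to right, is a 1,3-dipolar cycloaddition of an azimine to an alkyne. In the azimine `C/[N:9]=[N+:4](\C)[N-:8]C(=O)C(F)(F)F`, three nitrogens form a chain: N9 is doubly bonded to N4, N4 carries the formal positive charge, and N8 carries the formal negative charge. The carbonyl carbon of the acyl group is bonded directly to N8. The partner `[CH:7]#[C:3]Br` offers the triple bond C3-C7. Two bonds form. N9-C3 forms between the imine-like end of the chain and the bromine-bearing carbon, and N8-C7 forms between the acylated end and the carbon that bears hydrogen. These new bonds close a five-membered ring of N9, N4, N8, C7 and C3 in the product `C[N:9]1[C:3](Br)=[CH:7][N:8](C(=O)C(F)(F)F)[N:4]1C`. In that structure N9-N4 drops to a single bond, C3-C7 is drawn as the double bond of the ring, and the formal charges are absent. Nothing was optimised in a solvent model: the gas-phase geometries are kept, and the energy in such a model is computed on them as they are; a barrier is counted from the separated molecules; every barrier here is an electronic energy at B3LYP-D3(BJ)/def2-SVP. For this step a barrier of 5.9 kcal/mol in the gas phase stands beside one of 11.2 kcal/mol in a conductor-like polarizable continuum model of acetonitrile: a change of +5.3 kcal/mol. In the class as counted, 406 steps, the median of the shifts is +3.6 kcal/mol, and +1.4 kcal/mol to +5.9 kcal/mol is the span of eight in ten; this step is one of the counted; it lies within that span. Turning to a further step of this class, the barrier in the conductor-like model of acetonitrile is estimated as the one in the gas phase plus 3.6 kcal/mol, plus or minus 2.3 kcal/mol, the farthest that the span runs from its median; the margin tells how well the one medium's barrier can stand in for the other's, nothing on the continuum model's accuracy; the margin of this class is larger than half of its median shift (2.3 kcal/mol against 3.6 kcal/mol): in eight of ten counted steps the barrier shifts the same way, by +1.4 kcal/mol at one end and +5.9 kcal/mol at the other. This step's barrier by the rule is 5.9 kcal/mol plus 3.6 kcal/mol, which is 9.5 kcal/mol; the barrier computed in the conductor-like model of acetonitrile is 11.2 kcal/mol; the gap, 1.7 kcal/mol, lies inside the margin; with nothing added the gap would be 5.3 kcal/mol.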